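Which bonds have to be broken and made in `Cl[C:3]1=[C:5](c2ccccn2)[CH2:2][C:1](=[O:6])[CH2:4]1>>[O+:6]#[C-:1].Cl[C:3](=[CH2:4])[C:5](c1ccccn1)=[CH2:2]`, and what is each molecule on its two sides?

The step drawn here, read from left to right, is a cheletropic loss of carbon monoxide from a cyclic ketone to a diene.

C4-C1 and C2-C1 break, and both of these bonds belong to the carbonyl carbon C1. Between atoms that are apart in the reactant, no bond is new. The reactant `[O:6]=[C:1]1[CH2:4][C:3](Cl)=[C:5](c2ccccn2)[CH2:2]1` is a cyclic ketone whose five-membered ring consists of carbon atoms alone. In it, C1 bears O6 through a drawn double bond and stands between the methylene carbons C2 and C4. C4 is bonded to C3, C2 is bonded to C5, and C3-C5 is the double bond of the ring. C3 carries a chlorine atom. C5 carries a pyridine ring, joined through the carbon next to the pyridine nitrogen. On the product side, C1 and O6 form carbon monoxide `[C-:1]#[O+:6]`, drawn with a triple bond, a formal plus charge on O6 and a formal minus charge on C1. The other product is the open-chain diene `[CH2:4]=[C:3](Cl)[C:5](=[CH2:2])c1ccccn1`. C4-C3 rises to a double bond, C5-C2 rises to a double bond, and C3-C5 drops to a single bond. C2 and C4 are the methylene ends of the diene.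

The geometries come from B3LYP-D3(BJ)/def2-SVP and stay the same at both levels; each reaction energy is taken between the separate, relaxed molecules of the two sides; the energies are electronic, in the gas phase.

This step's reaction energy reads 31.3 kcal/mol at B3LYP/def2-SVP and 34.2 kcal/mol at B3LYP-D3(BJ)/def2-SVP: the reaction energy shifts by +2.9 kcal/mol.

Among the 454 steps counted for this class, shifts run from +2.7 kcal/mol to +4.2 kcal/mol in eight cases of ten, with a median of +3.7 kcal/mol; this step is among those counted and lies inside that span.

Given a further step of the class, its reaction energy at B3LYP/def2-SVP plus 3.7 kcal/mol stands for the one at B3LYP-D3(BJ)/def2-SVP; the margin is 1.0 kcal/mol, that span's farthest reach from its median; the margin is on the shift between the two levels alone, not on how accurate either level is.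

Worked on this step, 31.3 kcal/mol plus 3.7 kcal/mol makes 35.0 kcal/mol; the calculation at B3LYP-D3(BJ)/def2-SVP has 34.2 kcal/mol, 0.8 kcal/mol away, inside the margin. On the same geometries the more reliable ωB97M-V/def2-TZVP gives this step a reaction energy of +27.2 kcal/mol.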